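On seeing `CO/[C:8]([CH:5]=[CH2:3])=[CH:9]\COC/[CH:7]=[CH:6]/C(F)(F)F>>CO[C:8]1=[CH:5][CH2:3][C@@H:6](C(F)(F)F)[C@@H:7]2COC[C@H:9]12`, the forecaster thought of a diene and a dienophile held in one molecule. As drawn, from left to right, this step is an intramolecular Diels-Alder reaction. What can be read from the drawing alone? The chain from C3 through C5 and C8 to C9 carries two double bonds, C3-C5 and C8-C9, with a methoxy group on C8. The third double bond, C6-C7, carries a trifluoromethyl group on C6. A three-atom ether link, methylene, oxygen, methylene, joins C9 to C7. Two bonds form, C3-C6 and C9-C7. C5-C8 rises to a double bond, while C3-C5 drops to a single bond, and so do C8-C9 and C6-C7. The drawn product holds a six-membered carbon ring fused to a five-membered cyclic ether.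

What could be foreseen from this much? The forecaster reasoned that the methoxy group would push electron density into C9 and make it the nucleophilic end of the diene. It reasoned that the trifluoromethyl group would withdraw density and leave C7 as the electrophilic end of the dienophile. The link was thought to hold C9 and C7 close. The forecaster expected C9-C7 to be the shorter bond at the transition state, and it expected C3-C6 to be the longer one.

How high should the barrier be? The forecaster argued that the tethered partners would lose less entropy than two separate molecules. It judged that the cis fusion would add little cost, and that two activated partners would keep the barrier down. Where should the transition state lie between the two ends? The forecaster pictured the forming bonds as midway in geometry and the reaction as strongly exothermic, and it concluded that the transition state would be central.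

Each of these questions can now be put to the calculation. What kind of path joins the two ends? Along the path the bonds change in one stage. The saddle point carries a single imaginary frequency of 401i cm-1, and its ring fusion is cis. How is that motion shared between the new bonds? Of the stretching of the two forming bonds in the imaginary mode, C3-C6 makes up 54%.

Where does C9-C7 stand at the saddle point? The optimised structure has C9-C7 measuring 2.21 Å at the transition state. The forecast of 2.15 Å for C9-C7 was 0.06 Å too short, which counts as a hit. And the other new bond? The same structure has C3-C6 measuring 2.38 Å. The forecast of 2.45 Å for C3-C6 was 0.07 Å too long, which counts as a hit. Set side by side, C9-C7 at the transition state, 2.21 Å, is shorter than C3-C6, 2.38 Å. For scale, the calculation has C3-C6 measuring 1.53 Å at the product end of the path and C9-C7 measuring 1.55 Å.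

How high is the climb to this structure? An energy needs its terms stated: the level is B3LYP-D3(BJ)/def2-SVP in the gas phase and the energies are given in free energy (low modes after Grimme, 1 M), unless something else is named; a barrier is counted from the minimum at the reactant end of the path. The calculation gives a 20.2 kcal/mol barrier in free energy (low modes after Grimme, 1 M) above the minimum at the reactant end of the path at B3LYP-D3(BJ)/def2-SVP in the gas phase. The blind forecast of 25.0 kcal/mol for the barrier in free energy (low modes after Grimme, 1 M) above the minimum at the reactant end of the path at B3LYP-D3(BJ)/def2-SVP in the gas phase was 4.8 kcal/mol too high. And how do the two ends of the path compare? The whole step carries a reaction energy in free energy (low modes after Grimme, 1 M) between the minima at the two ends of the path at B3LYP-D3(BJ)/def2-SVP in the gas phase that comes to -37.2 kcal/mol.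

One question remains, and it needs a definition: the bond orders are of Wiberg's kind, in the IAO basis and the charges are IAO charges. The new bonds at the saddle point appear as C3-C6 with a bond order of 0.29 at the transition state and C9-C7 with a bond order of 0.34. The three bonds drawn double in the reactant stand at C3-C5 with a bond order of 1.57, C8-C9 with a bond order of 1.40 and C6-C7 with a bond order of 1.50. The link between the two double bonds of the chain shows C5-C8 with a bond order of 1.29. How far has each new bond come? C3-C6 has covered 29% of the way to its product bond order, and C9-C7 has covered 34% of the way to its product bond order. Over both, the two forming bonds have made 32% of their change in bond order on average. The blind forecast that the transition state would be central does not hold: the transition state is early.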